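How high a barrier does the tert-butyl radical face at this alkene, and how far apart are the two reacting carbons at the transition state?

Let us begin with what the forecaster could see, and what it could not. The forecaster saw the drawn reaction, `c1(c(cc([C:2]([c:8]2oc3c(cccc3)c2)=[CH2:7])cc1OC)OC)OC.[C:3](C)(C)C>>c12c(cccc1)o[c:8](c2)[C:2](c1cc(OC)c(c(c1)OC)OC)[CH2:7][C:3](C)(C)C`. It saw no number of the calculation: no energy and no length.

The drawing shows an attack of a carbon radical on the methylene end of a vinyl arene.

Read the structures slowly. In the substrate, C7 is the methylene carbon and C2 is the alkene carbon bonded to it. C2 bears a ring with three methoxy groups, and it bears the benzofuran ring through C8. C3 is the radical carbon of the tert-butyl radical, bonded to three methyl groups. As drawn, C7-C3 forms, C7-C2 drops to a single bond, and in the product C2 carries the unpaired electron.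

From here the forecaster reasoned toward a barrier and a length. The forecaster expected both rings on C2 to stabilise the new radical. It reasoned that the step should be strongly exothermic, and it concluded that the transition state should be early. The forecaster thought the electronic barrier from the separated partners should be slight. It reasoned that the binding between the radical and the large aromatic substrate would have to be overcome, and that this would add to the barrier on the electronic surface. It expected soft motions between the two partners to stiffen at the saddle point, and it judged that this would add a further share of free energy. The forecaster concluded with one figure for the barrier.

For the geometry, the forecaster reasoned that an early transition state should keep the forming bond well stretched. It argued that repulsion from the methyl groups should push that bond slightly longer, and that the high exothermicity should do the same. It concluded with one figure for that length.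

Now to the calculation. Both energies and geometries were obtained with OrbMol v2, a neural network potential. Throughout, gas-phase free energy (298 K and 1 atm, low modes after Grimme) is meant, measured from the partners' complex.

For the height of the step, the calculation returns a barrier of 5.4 kcal/mol. The blind forecast of 6.0 kcal/mol for the barrier lay 0.6 kcal/mol too high. The step as a whole carries a -28.7 kcal/mol reaction energy between the path's two minima. The barrier is counted from one arrangement and conformer of the partners, and a lower one is not ruled out.

Turn now to the geometry. The optimised structures have C7-C2 at 1.33 Å at the path's reactant end and C2-C8 at 1.47 Å at the path's start. Next come C7-C2 at 1.36 Å at the transition state and C2-C8 at 1.46 Å at the saddle. Then come C7-C2 at 1.50 Å in the path's last minimum and C2-C8 at 1.39 Å at the end of the path. For the new bond, the computed structures give a C7-C3 separation of 1.55 Å at the product end. The length you asked about is C7-C3 at 2.40 Å at the saddle. The forecast of 2.35 Å for C7-C3 was 0.05 Å too short. The potential mimics ωB97M-V with def2-TZVPD.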